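The groups at the reacting atoms can be read off the drawing `C/[CH:7]=[CH:8]/[CH:9]=[CH:1]\[C:4](C1OCCO1)=[C:3]=O>>C[C@@H:7]1[CH:8]=[CH:9][CH:1]=[C:4](C2OCCO2)[C:3]1=O`. As drawn, from left to right, this step is a six-electron ring closure of a dienylketene to a cyclohexa-2,4-dienone.

At one reacting end stands C3, the carbonyl carbon of the ketene, which carries the oxygen and is double-bonded to C4. C4 bears a dioxolane ring, attached through the ring carbon that lies between its two oxygens, and it is also bonded to C1 of the chain. At the other reacting end stands C7, which carries a methyl group and one hydrogen. Between C4 and C7 lie C1, C9 and C8, each with one hydrogen, and the chain holds two double bonds, C1-C9 and C8-C7. C1-C9 is drawn cis, with C8 and C4 on the same side, and C8-C7 is drawn trans, with the methyl group and C9 on opposite sides. In the product a new bond C3-C7 closes a six-membered carbocycle. C3-C4 drops to a single bond, and C3 is now a ketone carbon. C4-C1 rises to a double bond, C1-C9 drops to a single bond, C9-C8 rises to a double bond, and C8-C7 drops to a single bond. C7 is now a stereocentre bearing the methyl group, one hydrogen, C3 and C8.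

Both barriers count from the reactant at its lowest located minimum, at B3LYP-D3(BJ)/def2-SVP, with geometries and harmonic frequencies of that level, as an ideal gas at 298.15 K and 1 atm; in this class one molecule passes through the saddle point. To the electronic barrier are added the changes in zero-point energy and thermal enthalpy and the entropy term, which is minus the temperature times the change in entropy. +1.5 kcal/mol: that is the correction of this step, whose barrier is 10.1 kcal/mol in electronic energy and 11.6 kcal/mol in free energy. Among 122 steps of this class the correction runs from +0.5 kcal/mol to +2.1 kcal/mol in four cases of five, with +1.3 kcal/mol as its median; the step told here lies inside that range. For a further step of the class: its electronic barrier plus 1.3 kcal/mol, margin 0.8 kcal/mol: enough in at least four of five counted steps. 10.1 kcal/mol plus 1.3 kcal/mol makes 11.4 kcal/mol; computed: 11.6 kcal/mol; the gap, 0.2 kcal/mol, lies inside the margin.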